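The methoxy member: `O=[C:8]=[C:9](F)F.CO[C:5]#[CH:2]>>CO[C:5]1=[CH:2][C:9](F)(F)[C:8]1=O`

The trifluoromethyl member: `O=[C:8]=[C:9](F)F.FC(F)(F)[C:5]#[CH:2]>>O=[C:8]1[C:9](F)(F)[CH:2]=[C:5]1C(F)(F)F`

One class holds both reactions shown: taken from left to right as drawn, either one is a [2+2] cycloaddition of a ketene with an alkyne to a cyclobutenone.

One group is swapped between the two structures: the methoxy member carries a methoxy group on C5, and the trifluoromethyl member carries a trifluoromethyl group there. On both sides of the arrow that group stands directly on an atom whose bonds change. On the left C5 is the inner alkyne carbon, and C2 is the terminal one; on the right C5 is a ring carbon.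

In each member the left-hand side holds two separate molecules, the ketene and the alkyne. The right-hand side holds one molecule with a four-membered ring, and the ketene's oxygen is now on a ring ketone. Two new bonds stand there that the left-hand side lacks: C9-C2 forms and C8-C5 forms. Between atoms joined on both sides, C9-C8 drops to a single bond from the double bond of the ketene, and C5-C2 is a double bond on the right where the left has a triple bond. No pair of atoms bonded on the left comes apart. In the ring the group's carbon C5 is bonded to the carbonyl carbon C8 and sits across the ring from C9.

The same structures, those optimised at B3LYP-D3(BJ)/def2-SVP, are used at both levels; a difference of 1.0 kcal/mol or less is too close to call; above that, the lower reaction energy is the more negative or less positive one; only the level changes; the reaction energies stay electronic and in the gas phase; either member's reaction energy is a difference between the separate, relaxed molecules of the two sides: right-hand side less left-hand side.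

At B3LYP-D3(BJ)/def2-SVP the reaction energy of the methoxy member is -84.2 kcal/mol and that of the trifluoromethyl member -73.6 kcal/mol: a difference of 10.6 kcal/mol, and the methoxy member lies lower.

Taken at B3LYP-D3(BJ)/def2-TZVP, the reaction energy is -79.1 kcal/mol in the methoxy member's case and -67.5 kcal/mol in the trifluoromethyl member's; the difference comes to 11.6 kcal/mol, and the lower value belongs to the methoxy member.

The difference, the trifluoromethyl member's reaction energy less the methoxy member's, is what a formal exchange would cost or give: the trifluoromethyl member's reaction forwards together with the methoxy member's backwards.

Putting B3LYP-D3(BJ)/def2-TZVP in place of B3LYP-D3(BJ)/def2-SVP shifts the methoxy member's reaction energy by +5.1 kcal/mol and the trifluoromethyl member's by +6.1 kcal/mol: the difference goes from +10.6 kcal/mol to +11.6 kcal/mol, a change of 1.0 kcal/mol.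

In this class, where 83 pairs of 74 reactions are counted, by size, reaction energies shift by 7.0 kcal/mol in the median and differences change by 1.0 kcal/mol; eight in ten differences change by no more than 1.9 kcal/mol; ranking is possible at B3LYP-D3(BJ)/def2-SVP for 77 pairs: at B3LYP-D3(BJ)/def2-TZVP the ranking comes out the same in 73, opposite in none, too close to call in 4; this pair is one of the pairs counted for the class.

For one more pair from the class, the difference at B3LYP-D3(BJ)/def2-SVP is kept as the estimate at B3LYP-D3(BJ)/def2-TZVP, with 1.9 kcal/mol either way covering eight cases out of ten; the ranking is kept in 73 of 77 ranked pairs; a difference changes by 1.0 kcal/mol in the median, a reaction energy on its own shifts by 7.0 kcal/mol: at least twice as much; what is measured is the change of level, not the error of either level.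

In this pair the difference changes by 1.0 kcal/mol, within the rule's 1.9 kcal/mol; at B3LYP-D3(BJ)/def2-SVP as at B3LYP-D3(BJ)/def2-TZVP, the lower reaction energy belongs to the methoxy member.

How often such an estimate holds was counted on some computed cases of the class; for further cases it may hold less often.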